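`CC[C:5](C)=[N+:8]=[N-:4].C1CC1[C:6]#[CH:2]`

Student: When these two molecules join, what happens to the bonds along the way, and how high is the hill?

Look at the ring of five atoms in which everything takes place: C5, N8 and N4 from one molecule, C2 and C6 from the other. The whole reaction, with these labels, is `CC[C:5](C)=[N+:8]=[N-:4].C1CC1[C:6]#[CH:2]>>CC[C@:5]1(C)[N:8]=[N:4][CH:2]=[C:6]1C1CC1`. The diazo compound `CC[C:5](C)=[N+:8]=[N-:4]` carries C5, which also holds an ethyl and a methyl group, then N8 with a formal positive charge, then the terminal N4 with a formal negative charge. The alkyne `C1CC1[C:6]#[CH:2]` has C6, which bears the cyclopropyl group, and C2, which bears only a hydrogen.

Now read off what has to change to reach `CC[C@:5]1(C)[N:8]=[N:4][CH:2]=[C:6]1C1CC1`. C5-C6 forms. N4-C2 forms. With these two links the five atoms are joined in a circle. Inside that circle, C5-N8 drops to a single bond, and C6-C2, a triple bond in the alkyne, is drawn double in the product. C5 ends up with four different neighbours, so it is a stereocentre in the product, and both formal charges are gone.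

That leaves several open questions. Where do the atoms stand at the beginning of the stretch in which the bonds change? Where on that stretch is the top of the hill, and how high is it? Do the bond changes come in one stage or in several? And where do the two new bonds arrive at the end?

Two conventions are needed to walk the path. On the bonds: by bond order is meant the Wiberg bond order in the IAO basis, by charge the IAO charge. On the energies: unless something else is named, an energy here is an electronic energy at B3LYP-D3(BJ)/def2-SVP in the gas phase, and a barrier is counted from the complex of the two partners.

Start at the reactant end and look at the two gaps that are to close, from C5 to C6 and from N4 to C2. In the calculation, at 2% of the stretch of the path in which the bonds change the electronic energy at B3LYP-D3(BJ)/def2-SVP in the gas phase is 8.6 kcal/mol above the complex of the two partners, with C5-C6 at 2.65 Å (bond order 0.06), N4-C2 at 2.60 Å (0.06).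

Next, look for the summit. As for its place, the transition state comes at 32% of the stretch of the path in which the bonds change, and judged by how far the bond changes have come, the transition state is early. The height of that summit comes out as a barrier of 15.5 kcal/mol in electronic energy above the complex of the two partners at B3LYP-D3(BJ)/def2-SVP in the gas phase. A single-point energy on the same geometries yields a barrier of 17.2 kcal/mol in electronic energy above the complex of the two partners at ωB97M-V/def2-TZVP//B3LYP-D3(BJ)/def2-SVP in the gas phase.

What about the course of the bond changes past the summit? The computed path says that along the path the bonds change in one stage. For each new bond there is a mark on the way: C5-C6 reaches half of its change at 48% of the stretch of the path in which the bonds change, and N4-C2 reaches half of its change at 54% of that stretch.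

Finally, go to the product end and look at the same two pairs of atoms again, now as members of the closed ring with its nitrogen-nitrogen double bond. There, at 100% of the stretch of the path in which the bonds change the electronic energy at B3LYP-D3(BJ)/def2-SVP in the gas phase is 42.0 kcal/mol below the complex of the two partners, with C5-C6 at 1.59 Å (bond order 0.95), N4-C2 at 1.52 Å (1.04).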